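`Brc1ccc([S@:4]([S:6][CH3:3])=[O:2])cc1>>[CH2:3]=[S:6].Brc1ccc([S:4][OH:2])cc1`

`c1ccc(C[S@:4]([S:6][CH3:3])=[O:2])cc1>>[CH2:3]=[S:6].c1ccc(C[S:4][OH:2])cc1`

One class holds both reactions shown: taken from left to right as drawn, either one is a syn elimination of a thiosulfinate over five centres, giving a thiocarbonyl compound and a sulfenic acid.

Same in both: the left-hand side is one thiosulfinate, in which S4 carries O2 and is bonded to S6, and S6 is bonded to the methyl carbon C3, which holds H3. The right-hand side is two molecules: the thiocarbonyl compound, built on C3 and S6, and a sulfenic acid, in which S4 carries O2 and O2 carries the former H3. Comparing the two sides, H3-O2 is the new bond. H3-C3 breaks and S6-S4 breaks. C3-S6 rises to a double bond, and S4-O2, as drawn, drops to a single bond. Now the one group that is changed: the substituent on S4. In the 4-bromophenyl member, a ring carbon of the benzene ring is bonded directly to S4, and the bromine sits on the ring position opposite that carbon. In the benzyl member, a methylene carbon is bonded to S4, and that methylene carbon carries a phenyl ring. On both sides of each reaction the group stands on S4, an atom whose bonds change, and on the right-hand side it belongs to the sulfenic acid.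

One definition serves both members: right-hand side less left-hand side, taken between the separate, relaxed molecules of the two sides; neither kind of energy has structures of its own: structures and harmonic frequencies are those of B3LYP-D3(BJ)/def2-SVP; which member has the lower, that is the more negative, reaction energy is said only for differences above 1.0 kcal/mol; what is compared throughout is the reaction energy at B3LYP-D3(BJ)/def2-SVP in the gas phase; free energy is meant at 298.15 K, with each molecule as an ideal gas at 1 atm; both reactions split one molecule into two; the entropy gained with the new free motion enters only the free energy, with a minus sign.

Taken in electronic energy, the reaction energy is 20.7 kcal/mol in the 4-bromophenyl member's case and 23.9 kcal/mol in the benzyl member's: a difference of 3.2 kcal/mol, and the 4-bromophenyl member lies lower.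

In free energy the reaction energy of the 4-bromophenyl member is 7.0 kcal/mol and that of the benzyl member 9.2 kcal/mol; the difference comes to 2.2 kcal/mol, and the lower value belongs to the 4-bromophenyl member.

The benzyl member's reaction energy less the 4-bromophenyl member's equals the energy of an exchange on paper, in which the benzyl member's reaction runs forwards and the 4-bromophenyl member's backwards.

On going from electronic energy to free energy the reaction energy of the 4-bromophenyl member shifts by -13.7 kcal/mol, the one of the benzyl member by -14.7 kcal/mol; the difference was +3.2 kcal/mol and becomes +2.2 kcal/mol: a change of 1.0 kcal/mol.

Within the class (64 counted pairs from 51 reactions), a reaction energy shifts by 13.8 kcal/mol in the median, a difference by 0.3 kcal/mol (sizes only); eight in ten differences change by 0.7 kcal/mol at most; 52 pairs can be ranked in electronic energy, and in free energy the ranking is unchanged in 50, reversed in none and lost, as too close, in 2; that count includes this pair.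

In the case of one more pair from this class, no correction is applied: the difference in electronic energy is taken over in free energy, and eight times out of ten that misses by 0.7 kcal/mol or less; in 50 of the 52 ranked pairs the lower member stays the same; for a single reaction energy the median shift is 13.8 kcal/mol, two times the difference's 0.3 kcal/mol or more; what is measured is the change of the kind of energy, not the error of the harmonic treatment.

Carried over unchanged, this pair's difference would be off by 1.0 kcal/mol, outside the 0.7 kcal/mol allowed; the 4-bromophenyl member stays the lower member, in electronic energy and in free energy.

How often such an estimate holds was counted on some computed cases of the class; for further cases it may hold less often.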